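Which bonds change in the step drawn below, and how high is its barrier?

In `COC(=O)c1ccc([C@H:3]2[CH:1]=[CH:4][CH2:2][C:8](=O)[O:9]2)cc1>>COC(=O)c1ccc(/[CH:3]=[CH:1]\[CH:4]=[CH2:2])cc1.O=[C:8]=[O:9]`, C3 carries one hydrogen, the ring oxygen O9 and a benzene ring whose para position holds a methyl ester group, while C8, the neighbour of O9, is a carbonyl carbon. The step drawn here, read from left to right, is a retro-hetero-Diels-Alder loss of carbon dioxide from a 3,6-dihydro-2-pyranone to a diene.

The reactant is one molecule with a six-membered ring, made up of C3, C1, C4, C2, C8 and O9 in that order. C1 and C4 are joined by the one carbon-carbon double bond of that ring, and each of them bears one hydrogen. C2 is a methylene group standing between C4 and the carbonyl carbon C8. C3 is the one stereocentre of the molecule, and O9 links it to C8.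

Two bonds break, C2-C8 and C3-O9. Both lie in the ring, one on each side of the pair C8 and O9, so the ring opens and that pair leaves with the carbonyl oxygen of C8. O9-C8 rises to a double bond. C2-C4 rises to a double bond, C1-C3 rises to a double bond, and C1-C4 drops to a single bond.

The new chain is a diene: C3 now bears the benzene ring and one hydrogen, C2 is a terminal methylene group, and the benzene ring and C4 stand cis across C1-C3. The second product is carbon dioxide, in which C8 bears two double bonds to oxygen.

Geometries from B3LYP-D3(BJ)/def2-SVP; on them electronic energies in the gas phase, barriers from the reactant at its lowest located minimum.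

-0.6 kcal/mol: by so much this step's barrier moves from M06-2X/def2-TZVP, 46.1 kcal/mol, to ωB97M-V/def2-TZVP, 45.5 kcal/mol.

For that change the class's median is -1.4 kcal/mol over 476 steps computed alike; eight of ten lie between -1.8 kcal/mol and -0.9 kcal/mol; this step lies over the upper end of that span.

In eight of ten or more of these steps the class's median, added to the barrier at M06-2X/def2-TZVP, gave the barrier at ωB97M-V/def2-TZVP to within 0.5 kcal/mol: on a next step of the class computed alike allow for that much.

Held against this step: the sum, 44.7 kcal/mol, lies 0.8 kcal/mol from the barrier at ωB97M-V/def2-TZVP, 45.5 kcal/mol: outside the allowance.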